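Whoever looks at this case blind has the drawn reaction, the list of bonds that change, the level and the medium, and no number from the calculation: `CO[C:6]1=[CH:2][C@@H:4](Cc2ccccc2)[C:9]1=O>>CO[C:6](/[CH:2]=[CH:4]/Cc1ccccc1)=[C:9]=O`. Neither the height of the barrier nor the shape of the transition state can be read off these drawings. The reactant is a four-membered ring. Within it, C6 carries the methoxy group, C4 the benzyl group and C9 the carbonyl oxygen, while C2 bears a hydrogen and is joined to C6 by the ring double bond. As drawn, from left to right, this step is an electrocyclic ring opening of a cyclobutenone to a vinylketene. In the drawn product C9-C4 is lost and the chain is open. C2-C4 rises to a double bond, C6-C2 drops to a single bond, and C9-C6 rises to a double bond, which makes C9 the carbon of the ketene that holds the oxygen.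

The forecaster reasoned, mistakenly, that the methoxy group on C6 would donate into the developing ketene and stabilise it, whereas an alkoxy group on that electron-rich carbon destabilises a ketene. It concluded that the barrier would lie somewhat below that of the unsubstituted parent. The forecaster argued that the carbonyl at C9 would act as the electron sink and make the cleavage easy. The benzyl group on C4 was thought to offer little electronic help. The forecaster judged that the outward turn of that group would be favourable and unhindered. The forecaster expected C9-C4 to be clearly stretched at the transition state, and it guessed one figure for that distance. The forecaster pictured a ketene only partly formed at that point. It judged that the transition state would be neither clearly early nor clearly late but central.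

The first question is the height of the climb. Barriers are counted from the reactant at its lowest located minimum; unless something else is named they are given in electronic energy with zero-point energy, in the gas phase, at ωB97X-D/def2-TZVP//B3LYP-D3(BJ)/def2-SVP. Opening the ring costs, in the calculation, a barrier of 31.8 kcal/mol in electronic energy with zero-point energy above the reactant at its lowest located minimum at ωB97X-D/def2-TZVP//B3LYP-D3(BJ)/def2-SVP in the gas phase. The blind forecast of 28.0 kcal/mol for the barrier in electronic energy with zero-point energy above the reactant at its lowest located minimum at ωB97X-D/def2-TZVP//B3LYP-D3(BJ)/def2-SVP in the gas phase was 3.8 kcal/mol too low. Between the two sides of the reaction stands a 12.0 kcal/mol reaction energy in electronic energy with zero-point energy between the separate, relaxed molecules of the two sides at ωB97X-D/def2-TZVP//B3LYP-D3(BJ)/def2-SVP in the gas phase. The path has a single stage.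

The next question is the breaking bond itself. The optimised structures have C9-C4 at 1.56 Å at the reactant end of the path and C9-C4 at 2.21 Å at the transition state. The forecast of 2.12 Å for C9-C4 was 0.09 Å too short, which counts as a hit.

The electronic side of the saddle point remains to be described. By bond order is meant the Wiberg bond order in the IAO basis, by charge the IAO charge, at B3LYP-D3(BJ)/def2-SVP. One end of the breaking bond carries a charge of 0.34 e on C9 at the reactant end of the path and a charge of 0.31 e on C9 at the transition state. The other end carries a charge of -0.14 e on C4 at the reactant end of the path and a charge of -0.18 e on C4 at the transition state. Across the four carbons the saddle point has C9-C4 with a bond order of 0.38, and beside it stands C9-C6 with a bond order of 1.30. The two remaining changing bonds are C2-C4 with a bond order of 1.38 and C6-C2 with a bond order of 1.34. C9-C4 stands at 63% of its change in bond order. The blind forecast that the transition state would be central does not hold: the transition state is late.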